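What sits on the reacting atoms of `Cl[C:2]1=[CH:1][CH:9]=[CH:7]CC1.CN(C)C(=O)[C:3]#[CH:5]>>CN(C)C(=O)[C:3]1=[CH:5][C@@H:7]2CC[C@@:2]1(Cl)[CH:1]=[CH:9]2`? Chlorine stands on C2, and a methylene group of the ring stands next to it. C2 is one end of the chain C2, C1, C9, C7, and C7, at the other end, carries a hydrogen and a second ring methylene group. On the alkyne, the dimethylamide group stands on C3, and C5 carries a hydrogen.

Which bonds have to change? Two bonds form, C2-C3 and C7-C5. C2-C1 drops to a single bond, and so does C9-C7, while C1-C9 rises to a double bond. C3-C5 is drawn triple on the left and double on the right. The step drawn here, read from left to right, is a Diels-Alder reaction with an alkyne as the dienophile. Turning an acyl group about its bond to the alkyne carbon can give more than one saddle point, and this record holds one, so its barrier is not shown to be the lowest; a check of eight reactions of amide, aldehyde, trifluoromethyl ketone and diester alkynes (b3lyp-d3bj with def2-svp, up to five starts each) found two to four, the two lowest about the same in height on six, close on two.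

What has to be known about the one saddle point in hand? At it, the reacting atoms form a ring of six atoms. The saddle point and the minima on both sides were optimised at B3LYP-D3(BJ)/def2-SVP, and every other level here is a single point on those geometries. Two questions are open. How much does the barrier depend on the level at which it is evaluated? And do levels that share a basis set give the same number? The level is B3LYP-D3(BJ)/def2-SVP in the gas phase, the energies are given in electronic energy and a barrier is counted from the separated molecules, unless something else is named.

Begin with the shifts, and with the two other levels that share a basis set. From B3LYP-D3(BJ)/def2-SVP to B3LYP/6-31G(d)//B3LYP-D3(BJ)/def2-SVP the barrier, counted from the separated molecules, rises by 12.9 kcal/mol; both barriers are in electronic energy in the gas phase. The partner on that basis set needs the same check: from B3LYP-D3(BJ)/def2-SVP to B3LYP-D3(BJ)/6-31G(d)//B3LYP-D3(BJ)/def2-SVP the barrier, counted from the separated molecules, moves by 0.3 kcal/mol: the two values count as about the same; both barriers are in electronic energy in the gas phase. A different functional with a different basis set remains, and from B3LYP-D3(BJ)/def2-SVP to M06-2X/6-311+G(d,p)//B3LYP-D3(BJ)/def2-SVP the barrier, counted from the separated molecules, rises by 5.9 kcal/mol; both barriers are in electronic energy in the gas phase.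

A shift alone leaves the height itself unstated. What are the barriers? In the calculation, the barrier in electronic energy above the separated molecules in the gas phase, always with the saddle point and the minima on both sides as optimised at B3LYP-D3(BJ)/def2-SVP, comes to 9.2 kcal/mol at B3LYP-D3(BJ)/def2-SVP, 22.1 kcal/mol at B3LYP/6-31G(d), 9.5 kcal/mol at B3LYP-D3(BJ)/6-31G(d) and 15.1 kcal/mol at M06-2X/6-311+G(d,p).

What about the two ends of the step, the relaxed molecules on the left and the relaxed product on the right? How far apart do they lie at each level? The calculation arrives at a -51.9 kcal/mol reaction energy between the separate, relaxed molecules of the two sides, in electronic energy at B3LYP-D3(BJ)/def2-SVP in the gas phase. Next to it stands a -39.4 kcal/mol reaction energy between the separate, relaxed molecules of the two sides, in electronic energy at B3LYP/6-31G(d)//B3LYP-D3(BJ)/def2-SVP in the gas phase. Then comes a -51.3 kcal/mol reaction energy between the separate, relaxed molecules of the two sides, in electronic energy at B3LYP-D3(BJ)/6-31G(d)//B3LYP-D3(BJ)/def2-SVP in the gas phase. The last entry is a -50.4 kcal/mol reaction energy between the separate, relaxed molecules of the two sides, in electronic energy at M06-2X/6-311+G(d,p)//B3LYP-D3(BJ)/def2-SVP in the gas phase.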